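The bonds at silicon are the place to begin in `C[SiH2:3][CH2:2]/[CH:9]=[CH:8]/c1ccoc1>>C[SiH2:3][C@H:8](c1ccoc1)[CH:9]=[CH2:2]`. Si3-C8 forms. Si3-C2 breaks. The step drawn here, read from left to right, is a 1,3-silyl shift of an allylsilane. On the left stands the allylsilane. Its silicon, Si3, carries one methyl group and two hydrogens and is tied to the methylene carbon C2. C2 is joined to C9, and C9 is double-bonded to C8, with C2 and the furan ring drawn trans across that double bond. C8 carries one hydrogen and the furan ring. The ring has five members, four carbons and one oxygen, and it is linked to the chain through a ring carbon one atom removed from the oxygen. On the right, Si3 has passed from C2 to C8. C2-C9 rises to a double bond, and C9-C8 drops to a single bond. C2 is now the methylene end of a vinyl group on C8. The product is itself an allylsilane, with its silicon on the carbon next to the new double bond. C8 holds four different partners: hydrogen, Si3, the furan ring and C9. It is a stereocentre, and the product is drawn as one enantiomer. The geometries come from B3LYP-D3(BJ)/def2-SVP and stay the same at both levels; reaction energies are differences between the reactant and the product, each at its lowest located minimum; electronic energies in the gas phase are used throughout. From B3LYP/def2-SVP to B3LYP-D3(BJ)/def2-SVP this step's reaction energy goes from 8.8 kcal/mol to 6.8 kcal/mol; the shift is -2.0 kcal/mol. Within the class, over 227 counted steps, the median shift is -2.0 kcal/mol and eight of ten fall between -2.8 kcal/mol and -0.7 kcal/mol; this step is among those counted and lies inside that span. For a further step in this class, the class's rule gives its reaction energy at B3LYP-D3(BJ)/def2-SVP as the one at B3LYP/def2-SVP less 2.0 kcal/mol, give or take 1.3 kcal/mol, that span's farthest reach from its median; what the margin covers is the shift's spread among the counted steps, not the error of either level. Worked on this step, 8.8 kcal/mol less 2.0 kcal/mol makes 6.8 kcal/mol: the value at B3LYP-D3(BJ)/def2-SVP, to the tenth.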